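Let us start at the board with two reactions, drawn in full: `C[NH:7][CH2:10][C:1](N)=[O:4].C[OH:6]>>C[O:6][CH2:10][C:1](N)([OH:4])[NH:7]C` and `N[C:9](O)=[O:5].C=[C:13]=[CH:3]C>>C=[C:13]1[C:9](N)(O)[O:5][CH:3]1C`. We call them the first reaction and the second reaction, in that order, and we read both slowly before we ask the calculation anything.

In the first reaction the left side shows an amide and an alcohol. The amide is built along a short chain: C1 is the carbonyl carbon, with its amino group and its double bond to O4, and it is joined to the methylene carbon C10. C10 is joined in turn to the amine nitrogen N7, which bears a methyl group and a hydrogen. The alcohol is methanol, with its hydroxyl oxygen O6 and the hydrogen H6 on that oxygen.

Now we follow the atoms across the arrow. Three bonds form and two break. C10-O6 forms, and the methanol oxygen ends up on the methylene carbon, where we now read a methoxy group. C10-N7 breaks, and C1-N7 forms, which places the amine nitrogen on the carbonyl carbon. O6-H6 breaks, and O4-H6 forms, which carries the hydrogen from one oxygen to the other. C1-O4 drops to a single bond.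

What stands at the end that was absent at the start? We find a methoxy group on C10, a hydroxyl group on C1, and a carbon C1 with four single bonds to heavy atoms: the amino nitrogen, O4, N7 and C10. The carbonyl group is gone. At the transition state the reacting atoms form a ring of six atoms. We now hand the whole reorganisation around the amide to the calculation.

All barriers here stand at ωB97M-V/def2-TZVP on geometries from B3LYP-D3(BJ)/def2-SVP in the gas phase; each barrier is counted from the separated molecules. Zero-point and thermal terms come from a frequency calculation at B3LYP-D3(BJ)/def2-SVP, at 298.15 K. The first reaction's barrier in kcal/mol: electronic energy 67.6; with zero-point energy 66.3; enthalpy 65.6; free energy (harmonic, 1 atm) 78.0; free energy (low modes after Grimme, 1 M) 76.2.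

Now the second reaction. On the left stand carbamic acid and an allene. Carbamic acid is built on a single carbon, C9, which bears an amino group, a hydroxyl group and a double bond to O5. The allene is a chain of adjacent double bonds: a terminal methylene carbon, the middle carbon C13, and then C3, which carries a hydrogen and a methyl group.

Across the arrow, two bonds form and none breaks. C13-C9 forms, and C3-O5 forms. C3-C13 drops to a single bond, and C9-O5 drops to a single bond. The double bond from C13 to the terminal methylene carbon is still there on the right, now outside the ring.

The new thing at the end is a four-membered ring of C13, C9, O5 and C3. C9 ends with four single bonds: to the amino nitrogen, the hydroxyl oxygen, O5 and C13. C3 keeps its methyl group. At the transition state the reacting atoms form a ring of four atoms. Every hydrogen on the left stays on the atom that carries it there. We put the ring closure to the calculation in the same way.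

For the second reaction, in kcal/mol: 62.6 in electronic energy, 63.2 with zero-point energy, 62.5 as an enthalpy, 75.1 as a free energy (harmonic, 1 atm), 74.0 as a free energy (low modes after Grimme, 1 M). Moving the standard state from 1 atm to 1 M lowers both free-energy barriers by 1.9 kcal/mol at 298.15 K (RT ln 24.46): in each reaction two molecules become one saddle point. What is left of the last step once the standard state is set aside, about +0.1 in the first reaction and about +0.7 kcal/mol in the second, is the low modes' treatment after Grimme.

Back to the drawings. In each of them a carbonyl carbon ends with four single bonds to heavy atoms, and its oxygen stays attached to that carbon by a single bond. The two part company elsewhere. The first reaction moves an amine nitrogen from one carbon to its neighbour and a hydrogen from one oxygen to another, and its product is an open chain. The second reaction closes a ring, and its hydrogens stay in place. Side by side on the board, the atoms at the changing bonds give us the pairing: one or more of the bonds that form or break in the first reaction end at a hydrogen atom, in the second reaction none does; both start from two molecules and end as one; the two are paired because their electronic barriers lie within 5.0 kcal/mol, their heavy atoms within three, they share no molecule and are not of one class.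

In electronic energy the first reaction's barrier is the higher by 5.0 kcal/mol, in free energy (low modes after Grimme, 1 M) by 2.2 kcal/mol: the gap has shrunk by 2.8 kcal/mol. Zero-point energy changes the first reaction's barrier less the second's by -1.9, the step to enthalpy by 0.0, the step to free energy by -0.2 and the last step by -0.7 kcal/mol; a plus raises the first reaction's barrier against the second's. No other step moves the gap as far as zero-point energy does; that step leads in 57 of every 100 pairs of this kind (a hydrogen at the changing bonds in one reaction alone; both from two molecules to one) chosen as this one is, computed alike, in which one step leads at all. Adding zero-point energy moves the first reaction's barrier by -1.3 and the second reaction's by +0.6 kcal/mol: the first reaction's step is the lower.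

The bond O6-H6 sits in the hydroxyl group of the methanol on the left of its drawing, and it breaks.

As drawn, the first reaction starts with twelve bonds to hydrogen, the second with nine. Above 2,500 cm-1 the first reaction has twelve modes in the two separate molecules and eleven at the saddle point, the second nine and nine; in both the first count equals the number of bonds to hydrogen atoms; the first reaction has one such mode fewer at its saddle point and one bond to hydrogen that breaks, O6-H6; the second reaction has none fewer and none that breaks. The first reaction's zero-point step has -5.1 from the modes above 2,500 cm-1 and +3.8 kcal/mol from all other modes together, the second's -0.3 and +0.9 kcal/mol: the part of the modes above 2,500 cm-1 is the lower in the first reaction. In this pair, as in 67 of 100 of its kind, the lower zero-point step is that of the reaction with a hydrogen among the atoms whose bonds form or break; here every pair of the kind is counted, whichever step leads, and only the two zero-point steps are compared. The modes above 2,500 cm-1 are the stretches of the bonds to hydrogen; in the first reaction the hydrogen whose bond breaks has no such stretch at the saddle point, and that stretch's zero-point energy comes off the barrier; all other modes together close again 2.9 kcal/mol of the gap of 4.8 kcal/mol that the modes above 2,500 cm-1 put between the two zero-point steps.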